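The pentafluorophenyl member: `N#C[C:3]1(C#N)[CH2:4][N:9]1c1c(F)c(F)c(F)c(F)c1F>>N#C[C-:3](C#N)[N+:9](c1c(F)c(F)c(F)c(F)c1F)=[CH2:4]`. The 3,5-difluorophenyl member: `N#C[C:3]1(C#N)[CH2:4][N:9]1c1cc(F)cc(F)c1>>N#C[C-:3](C#N)[N+:9](c1cc(F)cc(F)c1)=[CH2:4]`. The two reactions shown share their class: either one, taken from left to right as drawn, is a ring opening of an aziridine to an azomethine ylide.

Both reactions use the same core: a three-membered ring of two carbons and one nitrogen, with two cyano groups on one of the carbons and a plain methylene as the other. In the labels, the left-hand side of each reaction has C3 as the carbon with the two cyano groups, C4 as the methylene and N9 as the ring nitrogen, which carries an aryl group.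

The right-hand side has no three-membered ring. C3-C4 breaks, and that is the one bond gone. N9-C4 rises to a double bond, which gives the right-hand side a carbon-nitrogen double bond that the left-hand side does not have. What you now draw is an open chain with the methylene C4 at one end, N9 in the middle and C3 at the other end. N9 carries a formal plus charge and C3 a formal minus charge.

The one group that changes from member to member is the aryl group. In the pentafluorophenyl member it is a benzene ring with fluorine on all five free carbons. In the 3,5-difluorophenyl member the same ring has fluorine on two of those carbons and hydrogen on the other three. On both sides of both reactions this group stands directly on N9, an atom whose bonds change, and one atom away from C3 and C4. Its fluorines lie further off.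

Which member has the lower, that is the more negative, reaction energy is said only for differences above 1.0 kcal/mol; only the level changes; the reaction energies stay electronic and in the gas phase; right-hand side less left-hand side, taken between the reactant and the product, each at its lowest located minimum: that is either member's reaction energy; the four numbers rest on the structures optimised at B3LYP-D3(BJ)/def2-SVP. The pentafluorophenyl member has a reaction energy of 2.3 kcal/mol at B3LYP-D3(BJ)/def2-SVP, the 3,5-difluorophenyl member one of 0.4 kcal/mol, so that the 3,5-difluorophenyl member lies 1.9 kcal/mol lower. Taken at B3LYP-D3(BJ)/def2-TZVP, the reaction energy is 1.5 kcal/mol in the pentafluorophenyl member's case and -0.3 kcal/mol in the 3,5-difluorophenyl member's, so that the 3,5-difluorophenyl member lies 1.8 kcal/mol lower. The difference, the 3,5-difluorophenyl member's reaction energy less the pentafluorophenyl member's, is itself a reaction energy: that of a formal exchange, the 3,5-difluorophenyl member's reaction run forwards and the pentafluorophenyl member's run backwards. The pentafluorophenyl member's reaction energy shifts by -0.8 kcal/mol between B3LYP-D3(BJ)/def2-SVP and B3LYP-D3(BJ)/def2-TZVP; the 3,5-difluorophenyl member's shifts by -0.7 kcal/mol; with its sign, the difference is -1.9 kcal/mol before and -1.8 kcal/mol after the change, 0.1 kcal/mol apart. In this class, where 90 pairs of 50 reactions are counted, a pair's difference changes by a median of 0.1 kcal/mol, against 0.7 kcal/mol for a reaction energy alone, both as sizes; in eight pairs out of ten the change is 0.1 kcal/mol or less; 46 pairs can be ranked at B3LYP-D3(BJ)/def2-SVP, and at B3LYP-D3(BJ)/def2-TZVP the ranking is unchanged in 46, reversed in none and lost, as too close, in none; this pair is one of the pairs counted for the class. If a pair is a new one of this class, the difference at B3LYP-D3(BJ)/def2-SVP serves as the estimate at B3LYP-D3(BJ)/def2-TZVP, to within 0.1 kcal/mol eight times out of ten; the ranking is kept in 46 of 46 ranked pairs; single reaction energies are shifted at least twice as much, 0.7 kcal/mol against 0.1 kcal/mol in the median; agreement between the two settings is counted; the accuracy of either level is a separate matter. For this pair the rule is off by 0.1 kcal/mol, a miss within the 0.1 kcal/mol that covers eight pairs in ten; and the 3,5-difluorophenyl member keeps the lower reaction energy from B3LYP-D3(BJ)/def2-SVP to B3LYP-D3(BJ)/def2-TZVP.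

How often such an estimate holds was counted on some computed cases of the class; for further cases it may hold less often.

On the same geometries the more reliable ωB97M-V/def2-TZVP gives reaction energies of +10.8 kcal/mol for the pentafluorophenyl member and +8.7 kcal/mol for the 3,5-difluorophenyl member. In electronic energy the step for the 3,5-difluorophenyl member is therefore uphill, not downhill.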